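`Fc1ccccc1[C:6]#[N+:3][S-:7].O=C[CH:4]=[CH2:8]>>O=C[C@H:4]1[S:7][N:3]=[C:6](c2ccccc2F)[CH2:8]1`

`Fc1ccccc1[C:6]#[N+:3][S-:7].c1coc([CH:4]=[CH2:8])n1>>Fc1ccccc1[C:6]1=[N:3][S:7][C@@H:4](c2ncco2)[CH2:8]1`

The pair shown is made of two reactions of a single class: from left to right as drawn, a 1,3-dipolar cycloaddition of a nitrile sulfide to an alkene each time.

One group separates the two reactions: C4 bears a formyl group in the formyl member and an oxazol-2-yl group in the oxazol-2-yl member. On the left-hand side of each reaction stand two molecules. One is the nitrile sulfide, the same in both members: a fluorinated benzene ring is attached to C6, C6 is triply bonded to N3, and N3 is bonded to S7, with N3 drawn with a positive charge and S7 with a negative one. The other is an alkene, its methylene end C8 double-bonded to C4. On the right-hand side of each reaction stands one molecule, built around a five-membered ring of one sulfur, one nitrogen and three carbons. Two new bonds close that ring: C6-C8 forms and S7-C4 forms. C8-C4 drops to a single bond, and C6-N3, triple on the left-hand side, is a double bond on the right-hand side. Both formal charges are gone. The changed group sits directly on an atom whose bonds change. On the left-hand side, C4 is the alkene carbon that holds it. On the right-hand side, C4 is the ring carbon between S7 and C8, and the group is attached there. The formyl group is attached through its carbon, the oxazole ring through its carbon between oxygen and nitrogen.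

Lower means further towards the negative; at 1.0 kcal/mol or less apart, two reaction energies are too close to call; structures are not part of the comparison: reactants and products are the gas-phase ones in both media; the reaction energies compared are electronic ones, from the single level B3LYP-D3(BJ)/def2-SVP; both reaction energies are defined alike: the difference between the separate, relaxed molecules of the two sides, with the left-hand side subtracted.

In the gas phase the formyl member shows a reaction energy of -43.7 kcal/mol, the oxazol-2-yl member one of -42.2 kcal/mol: a difference of 1.5 kcal/mol, and the formyl member lies lower.

The formyl member's reaction energy in a conductor-like polarizable continuum model of acetonitrile amounts to -41.0 kcal/mol, the oxazol-2-yl member's to -39.8 kcal/mol; the difference comes to 1.2 kcal/mol, and the lower value belongs to the formyl member.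

The difference, the oxazol-2-yl member's reaction energy less the formyl member's, is what a formal exchange would cost or give: the oxazol-2-yl member's reaction forwards together with the formyl member's backwards.

Putting the conductor-like model of acetonitrile in place of the gas phase shifts the formyl member's reaction energy by +2.7 kcal/mol and the oxazol-2-yl member's by +2.4 kcal/mol; the difference between the two changes by 0.3 kcal/mol, from +1.5 kcal/mol to +1.2 kcal/mol.

For this class the count runs over 1,131 pairs, which draw on 621 reactions: signs aside, the median is 2.7 kcal/mol for a reaction energy's shift and 0.8 kcal/mol for a difference's change, and 1.6 kcal/mol bounds the change in eight pairs out of ten; of 879 pairs with a lower member in the gas phase, that member is still the lower in the conductor-like model of acetonitrile in 811, the other one in 2, and the call is too close in 66; this pair was itself counted.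

For a pair of the class that was not counted, take the difference as it stands in the gas phase and use that value in the conductor-like model of acetonitrile: eight pairs out of ten stay within 1.6 kcal/mol; in 811 of the 879 ranked pairs the lower member stays the same; single reaction energies are shifted at least twice as much, 2.7 kcal/mol against 0.8 kcal/mol in the median; the counts compare one setting with the other and give no verdict on the continuum model.

Held against that rule, this pair's difference changes by 0.3 kcal/mol, within the rule's 1.6 kcal/mol; in the gas phase as in the conductor-like model of acetonitrile, the lower reaction energy belongs to the formyl member.

How often such an estimate holds was counted on some computed cases of the class; for further cases it may hold less often.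

B3LYP-D3(BJ)/def2-SVP puts the gas-phase reaction energies too high: on the same geometries ωB97M-V/def2-TZVP gives -51.5 kcal/mol for the formyl member and -51.1 kcal/mol for the oxazol-2-yl member. By those values the two reaction energies are too close to rank. In acetonitrile, by the same solvent shifts as above, they become -48.8 kcal/mol for the formyl member and -48.7 kcal/mol for the oxazol-2-yl member, so there the two reaction energies are too close to rank.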